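I start with what is drawn. The diene `[CH2:7]=[CH:6]/[CH:4]=[CH:3]/Br` carries a bromine on C3, and its other end, C7, is a bare methylene. The second molecule, `[CH2:8]=[C:9](Br)C(=O)OC`, has a bromine and a methyl ester group on C9, while C8 is a methylene end. C7-C9 forms and C3-C8 forms. C6-C4 rises to a double bond, while C3-C4, C6-C7 and C8-C9 drop to single bonds. The product `COC(=O)[C@@:9]1(Br)[CH2:7][CH:6]=[CH:4][C@@H:3](Br)[CH2:8]1` is a six-membered ring with one bromine on C3 and one on C9.

Now, what would one expect from the structures alone? The forecaster reasoned that the bromine and the ester on one alkene carbon should make that alkene a reasonably good acceptor. It reasoned that the bromine on the diene should deactivate it mildly. The forecaster judged the given pairing of ends to be off the natural electronic match. It thought that building a carbon with four non-hydrogen neighbours would cost something, and that the barrier should therefore lie a little above that of a plain acrylate with butadiene. For the reaction energy, the forecaster reasoned that two pi bonds are traded for two sigma bonds, so the step should release much energy, and that the quaternary centre would trim the release slightly.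

I need a convention before any number: what follows is electronic energy at ωB97M-V/def2-TZVP on geometries from B3LYP-D3(BJ)/def2-SVP in the gas phase wherever nothing else is named, with each barrier counted from the separated molecules. For the climb to the saddle point I get a barrier of 17.2 kcal/mol in electronic energy above the separated molecules at ωB97M-V/def2-TZVP//B3LYP-D3(BJ)/def2-SVP in the gas phase. On the height: the blind forecast of 19.0 kcal/mol for the barrier in electronic energy above the separated molecules at ωB97M-V/def2-TZVP//B3LYP-D3(BJ)/def2-SVP in the gas phase came out 1.8 kcal/mol too high, which counts as a hit. The other side of the step comes with a -50.7 kcal/mol reaction energy in electronic energy between the separate, relaxed molecules of the two sides at ωB97M-V/def2-TZVP//B3LYP-D3(BJ)/def2-SVP in the gas phase. The blind forecast of -36.0 kcal/mol for the reaction energy in electronic energy between the separate, relaxed molecules of the two sides at ωB97M-V/def2-TZVP//B3LYP-D3(BJ)/def2-SVP in the gas phase came out 14.7 kcal/mol too high.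

Next I change the kind of energy, one move at a time. Zero-point energy comes in, and going from electronic energy to electronic energy with zero-point energy at B3LYP-D3(BJ)/def2-SVP in the gas phase raises the barrier, counted from the separated molecules, by 1.6 kcal/mol. Then enthalpy: going from electronic energy to enthalpy at B3LYP-D3(BJ)/def2-SVP in the gas phase moves the barrier, counted from the separated molecules, by 0.9 kcal/mol, which counts as about the same. The free energy is the next kind, with a barrier of 32.5 kcal/mol in free energy (harmonic, 1 atm) above the separated molecules at ωB97M-V/def2-TZVP//B3LYP-D3(BJ)/def2-SVP in the gas phase. With the low modes treated differently I find a barrier of 33.2 kcal/mol in free energy (low modes after Grimme, 1 atm) above the separated molecules at ωB97M-V/def2-TZVP//B3LYP-D3(BJ)/def2-SVP in the gas phase. The standard state of a free energy for dissolved species is a concentration of one mole per litre for each species, in place of a gas at one atmosphere. In that state the saddle point stands at a barrier of 30.6 kcal/mol in free energy (harmonic, 1 M) above the separated molecules at ωB97M-V/def2-TZVP//B3LYP-D3(BJ)/def2-SVP in the gas phase.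

Last, I change the level and leave the geometries alone: keeping the structures of the saddle point and of the minima on both sides as B3LYP-D3(BJ)/def2-SVP gave them, the barrier in electronic energy above the separated molecules in the gas phase is 10.5 kcal/mol at B3LYP-D3(BJ)/def2-SVP, 16.9 kcal/mol at M06-2X/def2-TZVP, 15.4 kcal/mol at ωB97X-D/def2-SVP, 19.2 kcal/mol at ωB97X-D/def2-TZVP and 17.2 kcal/mol at ωB97M-V/def2-TZVP.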